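Two bonds have to be made in `Fc1cccc([N:5]=[N+:4]=[N-:3])c1.CO/[CH:8]=[CH:9]/C#N>>CO[C@H:8]1[N:3]=[N:4][N:5](c2cccc(F)c2)[C@@H:9]1C#N`: N5-C9 and N3-C8. The step drawn here, read from left to right, is a 1,3-dipolar cycloaddition of an azide to an alkene. N3 is the terminal nitrogen of the azide, and N5 is the nitrogen that carries the phenyl ring with its fluorine in the meta position. C8 bears the methoxy group and C9 the cyano group. The new bonds join the ring-bearing nitrogen to the carbon with the cyano group, and the terminal nitrogen to the carbon with the methoxy group. Nothing is drawn as breaking outright: C9-C8 drops to a single bond, and N5-N4 drops to a single bond in the same step. The product holds a ring of five atoms: C8, N3, N4, N5 and C9.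

The saddle point and the minima on both sides were optimised at B3LYP-D3(BJ)/def2-SVP in the gas phase, and every other level discussed in this case is a single point on those structures. At the saddle point the reacting atoms form a ring of five atoms. How high does that saddle point lie at the level of the optimisation, and what reaction energy goes with it? What does each single point give for these two quantities, and how large is the shift in the barrier?

The setting, unless another is named: electronic energy, B3LYP-D3(BJ)/def2-SVP, the gas phase, with a barrier measured from the separated molecules. The optimisation's own level yields a barrier that comes to 19.9 kcal/mol in electronic energy above the separated molecules at B3LYP-D3(BJ)/def2-SVP in the gas phase. For the whole step the calculation finds a reaction energy that comes to -16.6 kcal/mol in electronic energy between the separate, relaxed molecules of the two sides at B3LYP-D3(BJ)/def2-SVP in the gas phase.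

Two single points use the basis set of the optimisation. The first of them returns a barrier that comes to 27.5 kcal/mol in electronic energy above the separated molecules at B3LYP/def2-SVP//B3LYP-D3(BJ)/def2-SVP in the gas phase. Paired with that barrier is a reaction energy that comes to -9.7 kcal/mol in electronic energy between the separate, relaxed molecules of the two sides at B3LYP/def2-SVP//B3LYP-D3(BJ)/def2-SVP in the gas phase. Going from B3LYP-D3(BJ)/def2-SVP to B3LYP/def2-SVP//B3LYP-D3(BJ)/def2-SVP, in electronic energy in the gas phase, raises the barrier, counted from the separated molecules, by 7.6 kcal/mol.

The second of them, with another functional, returns a barrier that comes to 19.9 kcal/mol in electronic energy above the separated molecules at PBE0-D3(BJ)/def2-SVP//B3LYP-D3(BJ)/def2-SVP in the gas phase. Paired with that barrier is a reaction energy that comes to -23.7 kcal/mol in electronic energy between the separate, relaxed molecules of the two sides at PBE0-D3(BJ)/def2-SVP//B3LYP-D3(BJ)/def2-SVP in the gas phase. Going from B3LYP-D3(BJ)/def2-SVP to PBE0-D3(BJ)/def2-SVP//B3LYP-D3(BJ)/def2-SVP, in electronic energy in the gas phase, moves the barrier, counted from the separated molecules, by 0.0 kcal/mol: the two values count as about the same.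

The remaining single point uses the functional of the optimisation with another basis set. That calculation returns a barrier that comes to 18.0 kcal/mol in electronic energy above the separated molecules at B3LYP-D3(BJ)/6-31G(d)//B3LYP-D3(BJ)/def2-SVP in the gas phase. Beside it stands a reaction energy that comes to -18.0 kcal/mol in electronic energy between the separate, relaxed molecules of the two sides at B3LYP-D3(BJ)/6-31G(d)//B3LYP-D3(BJ)/def2-SVP in the gas phase. Going from B3LYP-D3(BJ)/def2-SVP to B3LYP-D3(BJ)/6-31G(d)//B3LYP-D3(BJ)/def2-SVP, in electronic energy in the gas phase, lowers the barrier, counted from the separated molecules, by 1.9 kcal/mol.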